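I start with what is drawn. The reactant is `N[C:9](=O)[N+:5]([O-:3])=[C:6](N)N`. N5 carries a formal positive charge and three neighbours: the oxide oxygen O3 with its formal negative charge, the carbonyl carbon C9, and C6 through a double bond. C9 belongs to a carbamoyl group: one amino group, one carbonyl oxygen, and the link to N5. C6 bears two amino groups.

Now the product, `N[C:9](=O)[O:3][N:5]=[C:6](N)N`. C9 sits on O3. N5 keeps O3 and C6 and has no formal charge; O3 has none either. I read off the bonds. C9-O3 forms. C9-N5 breaks. O3 and N5 are bonded to each other on both sides, so the carbamoyl group moves from one atom to its direct neighbour. C6 and its two amino groups stay where they are, and C6-N5 is drawn double on both sides. That is the whole step: one group shifts, one charge pair is cancelled.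

Next I need energies, and I fix the convention: the level is B3LYP-D3(BJ)/def2-SVP in the gas phase and the energies are given in electronic energy, unless something else is named; a barrier is counted from the minimum at the reactant end of the path. The saddle point and the minima on both sides were optimised there, and each other level is a single point on those structures.

What is open? How high is the barrier for this shift of the carbamoyl group? And how much does the number depend on the level named with it?

I take the shifts before the barriers. For the one change of level, in electronic energy in the gas phase, the change from B3LYP-D3(BJ)/def2-SVP to M06-2X/def2-TZVP//B3LYP-D3(BJ)/def2-SVP lowers the barrier, counted from the minimum at the reactant end of the path, by 2.1 kcal/mol. For the other, in electronic energy in the gas phase, the change from B3LYP-D3(BJ)/def2-SVP to ωB97M-V/def2-TZVP//B3LYP-D3(BJ)/def2-SVP lowers the barrier, counted from the minimum at the reactant end of the path, by 3.0 kcal/mol.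

Now the barriers, in the same order of levels. At the geometry's own level the calculation gives a barrier in electronic energy above the minimum at the reactant end of the path at B3LYP-D3(BJ)/def2-SVP in the gas phase that comes to 41.7 kcal/mol. The single points then yield a barrier in electronic energy above the minimum at the reactant end of the path at M06-2X/def2-TZVP//B3LYP-D3(BJ)/def2-SVP in the gas phase that comes to 39.5 kcal/mol. The third value is a barrier in electronic energy above the minimum at the reactant end of the path at ωB97M-V/def2-TZVP//B3LYP-D3(BJ)/def2-SVP in the gas phase that comes to 38.7 kcal/mol.

What separates the two minima in energy? I go through the levels once again. The optimised structures show a -0.2 kcal/mol reaction energy in electronic energy between the minima at the two ends of the path at B3LYP-D3(BJ)/def2-SVP in the gas phase. Next comes a -3.3 kcal/mol reaction energy in electronic energy between the minima at the two ends of the path at M06-2X/def2-TZVP//B3LYP-D3(BJ)/def2-SVP in the gas phase. The list closes with a -3.5 kcal/mol reaction energy in electronic energy between the minima at the two ends of the path at ωB97M-V/def2-TZVP//B3LYP-D3(BJ)/def2-SVP in the gas phase.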